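`C/[CH:7]=[CH:2]/[CH:5]=[CH:9]\[C:8](C)=[C:4]=O`

C4-C7 is the one bond to be made in `C/[CH:7]=[CH:2]/[CH:5]=[CH:9]\[C:8](C)=[C:4]=O>>C[C@H:7]1[CH:2]=[CH:5][CH:9]=[C:8](C)[C:4]1=O`, and the drawing breaks none. As drawn, from left to right, this step is a six-electron ring closure of a dienylketene to a cyclohexa-2,4-dienone.

What do the two ends of the open chain carry? C4 is the ketene carbon, double-bonded to oxygen and to C8, and C8 bears a methyl group. C7 is the other chain end and bears a methyl group and one hydrogen. That methyl group stands trans to C5 across C2-C7, and across C9-C5, C2 and C8 stand cis.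

How do the other bonds of the chain change? C4-C8, C9-C5 and C2-C7 each drop to a single bond. C8-C9 and C5-C2 each rise to a double bond.

What is new in the product? A ring of six carbons closes, with C4 now a ketone carbon and C7 a stereocentre.

Barriers from the reactant at its lowest located minimum, in electronic energy, in the gas phase, on geometries optimised at B3LYP-D3(BJ)/def2-SVP. From M06-2X/def2-TZVP to ωB97M-V/def2-TZVP this step's barrier goes from 11.7 kcal/mol to 11.1 kcal/mol: by -0.6 kcal/mol. In its class 127 steps are computed alike, median move -0.6 kcal/mol; between -1.1 kcal/mol and -0.4 kcal/mol fall eight of ten moves: this step lies inside that span. Take the barrier at M06-2X/def2-TZVP of a next step computed alike and add the median of its class; the barrier at ωB97M-V/def2-TZVP should lie within 0.5 kcal/mol of that: for eight of ten or more of the counted steps the allowance was enough. This step's own barriers, 11.7 kcal/mol at M06-2X/def2-TZVP and 11.1 kcal/mol at ωB97M-V/def2-TZVP, differ by 0.6 kcal/mol; the median puts the sum at 11.1 kcal/mol, a distance of 0.0 kcal/mol: within the allowance. This step belongs to the 127 steps counted.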